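What stays the same in both reactions? The small partner is the same molecule, `Br[C:6]#[N+:3][O-:1]`, with bromine on C6. The other partner is in each case a six-membered ring with two carbonyl groups. The methylthio member runs `Br[C:6]#[N+:3][O-:1].CS[C:7]1=[CH:9]C(=O)C=CC1=O>>CS[C@:7]12C(=O)C=CC(=O)[C@H:9]1[O:1][N:3]=[C:6]2Br`, and the chloro member runs `Br[C:6]#[N+:3][O-:1].O=C1C=CC(=O)[CH:9]=[C:7]1Cl>>O=C1C=CC(=O)[C@H:9]2[O:1][N:3]=[C:6](Br)[C@@:7]12Cl`. In both, two bonds form, C6-C7 and O1-C9, while N3-C6 drops from a triple to a double bond and C7-C9 drops to a single bond.

What is changed? Only the group on C7: methylthio in one member, chloro in the other. That group is bonded directly to an atom that gains a bond, and C9, the neighbour of C7, carries a hydrogen in both.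

That leaves several things to be known. Does the group on C7 touch the barrier at all? Does it touch the new bond at its own carbon? Does it reach the new bond at C9? What happens to the charge on C7?

A barrier means nothing until its terms are fixed: unless something else is named, barriers are counted from the separated molecules and given in electronic energy, in the gas phase, at ωB97M-V/def2-TZVP//B3LYP-D3(BJ)/def2-SVP. With those terms, from the chloro member to the methylthio member the barrier in electronic energy above the separated molecules at ωB97M-V/def2-TZVP//B3LYP-D3(BJ)/def2-SVP in the gas phase goes up by 2.1 kcal/mol, from 10.0 kcal/mol to 12.1 kcal/mol.

Is that difference visible at the transition states? The quantities there need defining too: the bond orders are of Wiberg's kind, in the IAO basis and the charges are IAO charges, at B3LYP-D3(BJ)/def2-SVP. In each member the reacting atoms form a ring of five atoms. And where on the path do the two saddle points stand? The transition state is early in both members.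

The inquiry starts at the substituted carbon with C6-C7, then moves across to O1-C9. What do these bonds and their atoms show? The two members are about the same in the C6-C7 distance, the O1-C9 distance, the charge on C6, the charge on O1 and the charge on C9, all at the transition state.

That leaves C7 itself, the atom that carries the group. What charge does it hold in each member? The charge on C7 at the transition state of the chloro member, -0.06 e, is more positive than that at the transition state of the methylthio member, -0.15 e.

Where does the step end once the new ring stands? The reaction energy in electronic energy between the separate, relaxed molecules of the two sides at ωB97M-V/def2-TZVP//B3LYP-D3(BJ)/def2-SVP in the gas phase for the methylthio member, -42.3 kcal/mol, is higher than that for the chloro member, -43.5 kcal/mol.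

One check remains: how far does the difference in barrier hang on the method? The barrier in electronic energy above the separated molecules at B3LYP-D3(BJ)/def2-SVP in the gas phase for the chloro member, 5.2 kcal/mol, is lower than that for the methylthio member, 7.4 kcal/mol.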